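Start with the bonds in `COC(=O)c1cc[c:9]([O:5][C:7](C)=[S:3])cc1>>COC(=O)c1cc[c:9]([S:3][C:7](C)=[O:5])cc1`: C9-S3 has to form and C9-O5 has to break. As drawn, from left to right, this step is a 1,3 shift of an aryl group from oxygen to sulfur in O-aryl thiono compounds. Look at what C9 carries. On the left it is the aryl carbon joined to O5, O5 is joined to C7, and C7 holds a methyl group and a double bond to S3. On the right C9 is joined to S3, S3 is joined to C7, and C7 holds the double bond to O5. So O5-C7 rises to a double bond and C7-S3 drops to a single bond.

Where do the structures for the energies come from? The saddle point and the minima on both sides were optimised at B3LYP-D3(BJ)/def2-SVP in the gas phase, and each other level here is a single point on those structures. Two questions are open. How high is the barrier for carrying the aryl group from O5 to S3? And how much does that number differ from one level to another?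

Energies are given in electronic energy at B3LYP-D3(BJ)/def2-SVP in the gas phase and a barrier is counted from the reactant at its lowest located minimum, unless something else is named. The calculation gives a barrier that comes to 40.1 kcal/mol above the reactant at its lowest located minimum, in electronic energy at B3LYP-D3(BJ)/def2-SVP in the gas phase and a -10.8 kcal/mol reaction energy between the reactant and the product, each at its lowest located minimum, in electronic energy at B3LYP-D3(BJ)/def2-SVP in the gas phase.

What do you get from the first single point? You get a barrier that comes to 40.5 kcal/mol above the reactant at its lowest located minimum, in electronic energy at B3LYP/def2-SVP//B3LYP-D3(BJ)/def2-SVP in the gas phase and a -10.3 kcal/mol reaction energy between the reactant and the product, each at its lowest located minimum, in electronic energy at B3LYP/def2-SVP//B3LYP-D3(BJ)/def2-SVP in the gas phase. From B3LYP-D3(BJ)/def2-SVP to B3LYP/def2-SVP//B3LYP-D3(BJ)/def2-SVP the barrier, counted from the reactant at its lowest located minimum, moves by 0.4 kcal/mol: the two values count as about the same; both barriers are in electronic energy in the gas phase.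

Now keep the basis set of the geometry's own level and change the functional. That single point carries a barrier that comes to 44.2 kcal/mol above the reactant at its lowest located minimum, in electronic energy at ωB97X-D/def2-SVP//B3LYP-D3(BJ)/def2-SVP in the gas phase and a -10.0 kcal/mol reaction energy between the reactant and the product, each at its lowest located minimum, in electronic energy at ωB97X-D/def2-SVP//B3LYP-D3(BJ)/def2-SVP in the gas phase. From B3LYP-D3(BJ)/def2-SVP to ωB97X-D/def2-SVP//B3LYP-D3(BJ)/def2-SVP the barrier, counted from the reactant at its lowest located minimum, rises by 4.1 kcal/mol; both barriers are in electronic energy in the gas phase.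

Stay with that functional and change the basis set. You now have a barrier that comes to 42.1 kcal/mol above the reactant at its lowest located minimum, in electronic energy at ωB97X-D/def2-TZVP//B3LYP-D3(BJ)/def2-SVP in the gas phase and a -12.2 kcal/mol reaction energy between the reactant and the product, each at its lowest located minimum, in electronic energy at ωB97X-D/def2-TZVP//B3LYP-D3(BJ)/def2-SVP in the gas phase. From B3LYP-D3(BJ)/def2-SVP to ωB97X-D/def2-TZVP//B3LYP-D3(BJ)/def2-SVP the barrier, counted from the reactant at its lowest located minimum, rises by 2.0 kcal/mol; both barriers are in electronic energy in the gas phase.

And with one further basis set for the same functional? Here the structures give a barrier that comes to 41.9 kcal/mol above the reactant at its lowest located minimum, in electronic energy at ωB97X-D/6-311+G(d,p)//B3LYP-D3(BJ)/def2-SVP in the gas phase and a -11.8 kcal/mol reaction energy between the reactant and the product, each at its lowest located minimum, in electronic energy at ωB97X-D/6-311+G(d,p)//B3LYP-D3(BJ)/def2-SVP in the gas phase. From B3LYP-D3(BJ)/def2-SVP to ωB97X-D/6-311+G(d,p)//B3LYP-D3(BJ)/def2-SVP the barrier, counted from the reactant at its lowest located minimum, rises by 1.8 kcal/mol; both barriers are in electronic energy in the gas phase.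

One level remains, and it differs from the geometry's own level in both functional and basis set. On the same structures you find a barrier that comes to 45.7 kcal/mol above the reactant at its lowest located minimum, in electronic energy at M06-2X/6-31G(d)//B3LYP-D3(BJ)/def2-SVP in the gas phase and a -8.4 kcal/mol reaction energy between the reactant and the product, each at its lowest located minimum, in electronic energy at M06-2X/6-31G(d)//B3LYP-D3(BJ)/def2-SVP in the gas phase. From B3LYP-D3(BJ)/def2-SVP to M06-2X/6-31G(d)//B3LYP-D3(BJ)/def2-SVP the barrier, counted from the reactant at its lowest located minimum, rises by 5.6 kcal/mol; both barriers are in electronic energy in the gas phase.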